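Bonds to make, reading off `C/[N:1]=[N+:7](\C)[N-:5]C(=O)C(F)(F)F.COC(=O)O[CH:4]=[CH2:9]>>COC(=O)O[C@@H:4]1[N:1](C)[N:7](C)[N:5](C(=O)C(F)(F)F)[CH2:9]1`: N1-C4 forms and N5-C9 forms. N1-N7 drops to a single bond, and C4-C9 drops to a single bond.

The step drawn here, read from left to right, is a 1,3-dipolar cycloaddition of an azimine to an alkene.

Notes on the azimine, `C/[N:1]=[N+:7](\C)[N-:5]C(=O)C(F)(F)F`: it is a chain of three nitrogens. N1 carries a methyl group and is drawn double to N7. N7 is the middle atom, holds the formal positive charge and carries the second methyl group. N5 holds the formal negative charge and bears the trifluoroacetyl group.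

Notes on the alkene, `COC(=O)O[CH:4]=[CH2:9]`: C4 carries the methoxycarbonyloxy group through its oxygen and has one hydrogen. C9 is the methylene end. So the pairing as drawn puts N1 on the oxygen-bearing carbon and N5 on the methylene carbon.

The product is `COC(=O)O[C@@H:4]1[N:1](C)[N:7](C)[N:5](C(=O)C(F)(F)F)[CH2:9]1`. Its ring is five-membered: three nitrogens in a row and two carbons. Going round it: C4, N1, N7, N5, C9, and back to C4. Both methyl groups stay where they were, on N1 and N7, and the trifluoroacetyl group stays on N5. The formal charges of N7 and N5 are gone in the drawing of the product. The transition state worked through here has the endo shape.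

Conventions for these notes: energies are given in electronic energy at B3LYP-D3(BJ)/def2-SVP in the gas phase, unless something else is named, and a barrier is counted from the complex of the two partners. Also, charges are IAO charges and bond orders are Wiberg bond orders in the IAO basis.

Now walk the path, watching N1-C4 and N5-C9: at 50% of the stretch of the path in which the bonds change the electronic energy at B3LYP-D3(BJ)/def2-SVP in the gas phase is 17.8 kcal/mol above the complex of the two partners, with N1-C4 at 2.19 Å (bond order 0.31), N5-C9 at 2.11 Å (0.33).

Where does the transition state lie? The transition state lies at 57% of the stretch of the path in which the bonds change.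

How high is that saddle point? The calculation gives a barrier in electronic energy above the complex of the two partners at B3LYP-D3(BJ)/def2-SVP in the gas phase that comes to 18.4 kcal/mol. Beside it stands a barrier in electronic energy above the complex of the two partners at ωB97M-V/def2-TZVP//B3LYP-D3(BJ)/def2-SVP in the gas phase that comes to 26.0 kcal/mol.

Do N1-C4 and N5-C9 change one after the other, or as a pair? Along the path N5-C9 and N1-C4 change together.

Back to the same two labels, N1-C4 and N5-C9, on the far side of the saddle point: at 99% of the stretch of the path in which the bonds change the electronic energy at B3LYP-D3(BJ)/def2-SVP in the gas phase is 16.3 kcal/mol below the complex of the two partners, with N1-C4 at 1.54 Å (bond order 0.97), N5-C9 at 1.57 Å (0.92).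

At 99% of that stretch the path is not yet at its end: the energy there lies 15.8 kcal/mol above the minimum at the product end of the path. For the step as drawn, the calculation has a reaction energy of -32.1 kcal/mol in electronic energy between the minima at the two ends of the path at B3LYP-D3(BJ)/def2-SVP in the gas phase.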